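`O=[C:6]1[C@H:4]2[C@@H](c3ccc(C(F)(F)F)cc3)C[C@H:2]([CH:3]=[CH:8]2)[O:1]1>>O=[C:6]=[O:1].FC(F)(F)c1ccc([C@H]2C[CH:2]=[CH:3][CH:8]=[CH:4]2)cc1`

`O=[C:6]1[C@H:4]2[C@@H](Oc3ccccc3)C[C@H:2]([CH:3]=[CH:8]2)[O:1]1>>O=[C:6]=[O:1].c1ccc(O[C@H]2C[CH:2]=[CH:3][CH:8]=[CH:4]2)cc1`

The two reactions shown share their class: either one, taken from left to right as drawn, is a retro-Diels-Alder loss of carbon dioxide from the bicyclic adduct of a 2-pyrone and an alkene.

The single change between the two structures is one group on a ring carbon: a 4-(trifluoromethyl)phenyl group in the 4-(trifluoromethyl)phenyl member, a phenoxy group in the phenoxy member. The left-hand side of each member is one molecule, a bicyclic lactone whose two bridgehead carbons are joined by three two-atom bridges: the ester bridge, a carbon-carbon double bond, and a saturated two-carbon bridge that bears the group. The right-hand side of each is two molecules: carbon dioxide and a six-membered carbon ring with two double bonds, still bearing the group. In both members, C4-C6 and C2-O1 are lost. O1-C6 rises to a double bond, and C6 and O1 stand in the carbon dioxide. C3-C8 drops to a single bond. C4-C8 rises to a double bond, and C3-C2 rises to a double bond. The group stands on the ring carbon bonded to C4, and a methylene carbon lies between that ring carbon and C2. On the left-hand side, the group is therefore next to C4, the bridgehead that loses C4-C6. On the right-hand side, it stands on the saturated ring carbon next to C4, which is now an end of the diene. The atom attached to that ring carbon is an aromatic carbon in the 4-(trifluoromethyl)phenyl member and an oxygen in the phenoxy member.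

Neither kind of energy has structures of its own: structures and harmonic frequencies are those of B3LYP-D3(BJ)/def2-SVP; one definition serves both members: right-hand side less left-hand side, taken between the separate, relaxed molecules of the two sides; reaction energies are ranked with their signs, the more negative being the lower, and not ranked at 1.0 kcal/mol or less apart; the four reaction energies are computed at B3LYP-D3(BJ)/def2-SVP for the gas phase; the conditions behind a free energy are an ideal gas at 1 atm for each molecule, and 298.15 K; where one molecule becomes two, vibration is traded for the free motion of a further molecule, and the entropy so gained puts the reaction energy in free energy below the electronic one. In electronic energy the 4-(trifluoromethyl)phenyl member shows a reaction energy of -3.5 kcal/mol, the phenoxy member one of -3.0 kcal/mol: too close to call, the difference being 0.5 kcal/mol. In free energy, -19.9 kcal/mol is computed as the reaction energy of the 4-(trifluoromethyl)phenyl member, -18.2 kcal/mol as that of the phenoxy member; the 4-(trifluoromethyl)phenyl member's reaction energy is the lower of the two, by 1.7 kcal/mol. The difference, the phenoxy member's reaction energy less the 4-(trifluoromethyl)phenyl member's, is what a formal exchange would cost or give: the phenoxy member's reaction forwards together with the 4-(trifluoromethyl)phenyl member's backwards. On going from electronic energy to free energy the reaction energy of the 4-(trifluoromethyl)phenyl member shifts by -16.4 kcal/mol, the one of the phenoxy member by -15.2 kcal/mol; that takes the difference from +0.5 kcal/mol to +1.7 kcal/mol: a change of 1.2 kcal/mol. The count for this class covers 107 pairs built from 109 reactions: one reaction energy shifts by 15.3 kcal/mol and a pair's difference by 0.3 kcal/mol (median sizes); in eight pairs out of ten the difference changes by 0.8 kcal/mol at most; for the 50 pairs that can be ranked in electronic energy, the ranking in free energy is the same in 47, reversed in none and too close to call in 3; this pair was itself counted for the class. If a pair is a new one of this class, estimate the difference in free energy by the one in electronic energy; eight times out of ten the two lie within 0.8 kcal/mol; in 47 of the 50 ranked pairs the lower member stays the same; for a single reaction energy the median shift is 15.3 kcal/mol: at least twice a difference's 0.3 kcal/mol; the 0.8 kcal/mol reflects how the differences scatter, not how accurate the harmonic treatment is. For this pair the rule is off by 1.2 kcal/mol, a miss outside the 0.8 kcal/mol that covers eight pairs in ten; no ranking can be given in electronic energy; in free energy the 4-(trifluoromethyl)phenyl member is the lower.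

How often such an estimate holds was counted on some computed cases of the class; for further cases it may hold less often.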